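Here is the step as drawn: `C1Cc2c([C@H](C1)[N:7](C[C@@H]1NCc3ccccc3C1)C/C=C(/C)CN)nccc2.[Br:3][CH2:4]C=C>>C=C[CH2:4][N@@+:7](C/C=C(/C)CN)(C[C@H]1Cc2ccccc2CN1)[C@H]1CCCc2cccnc21.[Br-:3]`.

On the left, N7 is a tertiary amine nitrogen with three carbon neighbours: a methylene of an alkene chain whose second alkene carbon carries a methyl group and an aminomethyl group, a methylene attached to a six-membered ring fused to a benzene ring, and a ring carbon of another six-membered ring, this one fused to a pyridine ring. In the allyl bromide, C4 is a methylene carbon bonded to Br3 and to a vinyl group.

Two bonds change: N7-C4 forms and C4-Br3 breaks. On the right, N7 carries four carbon groups and a formal positive charge, and Br3 is a bromide ion. The change drawn is an SN2 attack on an alkyl halide by a tertiary amine.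

For the bonds, GFN2-xTB provided the Wiberg bond orders and the charges. What do the two reacting bonds look like at the transition state? Two distances frame the question: the computation gives C4-Br3 of length 1.96 Å at the reactant end and an N7-C4 distance of 1.53 Å at the end of the path. Between those pictures stands the saddle point, which has an N7-C4 distance of 1.99 Å and C4-Br3 at 2.63 Å in the transition structure.

How far has each bond changed there? The computed structure has a bond order of 0.39 for N7-C4 and a bond order of 0.39 for C4-Br3.

Which partner gives up charge? The substrate has given up charge at the transition state, and the allyl bromide has taken up charge at the transition state.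

That leaves the height of the step. The neural network potential OrbMol v2 gave the energies and geometries. Here the zero is the partners' complex, with gas-phase free energy (298 K, 1 atm, Grimme's treatment of low modes), where nothing else is named. The step has a barrier of 35.3 kcal/mol. The path began from one starting conformer. The potential mimics ωB97M-V/def2-TZVPD.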